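`COC[N:5]=[N+:1]=[N-:3].CO/[CH:7]=[CH:4]/C`

Let us start with the ring of five reacting atoms and write its members around the board: N5, N1, N3, C7 and C4. Three of them come from one molecule and two from the other. The reaction as drawn is `COC[N:5]=[N+:1]=[N-:3].CO/[CH:7]=[CH:4]/C>>COC[N:5]1[N:1]=[N:3][C@H:7](OC)[C@H:4]1C`. As drawn, from left to right, this step is a 1,3-dipolar cycloaddition of an azide to an alkene.

On the left we have the azide `COC[N:5]=[N+:1]=[N-:3]`, a chain of three nitrogens, N5, N1 and N3, with the formal positive charge on N1 and the formal negative charge on N3. N5 also carries the methoxymethyl group. Beside it stands the alkene `C/[CH:4]=[CH:7]/OC`, with its double bond between C7 and C4. C7 bears the methoxy group and C4 bears the methyl group.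

On the right the five atoms are joined in one ring, with N5 bonded to C4 and N3 bonded to C7. Two bonds form, N5-C4 and N3-C7. C4-C7 drops to a single bond, and N5-N1 drops to a single bond as well. The two new bonds share no atom, so the drawing leaves two distances for us to follow. We take the open matters as the path brings them up.

We now turn to the path. The level is B3LYP-D3(BJ)/def2-SVP in the gas phase, the energies are given in electronic energy and a barrier is counted from the complex of the two partners, unless something else is named. By bond order is meant the Wiberg bond order in the IAO basis, by charge the IAO charge.

We walk along from the reactant end and keep our eyes on the pairs N5 and C4, N3 and C7. 4% into the stretch of the path in which the bonds change, the electronic energy at B3LYP-D3(BJ)/def2-SVP in the gas phase stands at 11.4 kcal/mol above the complex of the two partners; N5-C4 is 2.49 Å long (bond order 0.06), N3-C7 is 2.59 Å long (0.06).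

Where does the transition state lie? The transition state comes at 42% of the stretch of the path in which the bonds change. There we look at the same pairs, N5 with C4 and N3 with C7. 42% into the stretch of the path in which the bonds change, the electronic energy at B3LYP-D3(BJ)/def2-SVP in the gas phase stands at 20.4 kcal/mol above the complex of the two partners; N5-C4 is 2.13 Å long (bond order 0.33), N3-C7 is 2.19 Å long (0.34). From the point at 42% of that stretch the energy has 42.4 kcal/mol yet to fall to the minimum at the product end of the path. For the whole step the calculation gives a -22.0 kcal/mol reaction energy at B3LYP-D3(BJ)/def2-SVP in the gas phase, in electronic energy, between the minima at the two ends of the path.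

How high is the barrier? The climb comes out as a 20.4 kcal/mol barrier at B3LYP-D3(BJ)/def2-SVP in the gas phase, in electronic energy, above the complex of the two partners, and right beside it stands a 25.1 kcal/mol barrier at ωB97M-V/def2-TZVP//B3LYP-D3(BJ)/def2-SVP in the gas phase, in electronic energy, above the complex of the two partners.

Do N5-C4 and N3-C7 change together, or one after the other? Along the path N5-C4 and N3-C7 change together, and along the path the bonds change in one stage.

How do the two bonds stand at the saddle point itself? At the transition state, N3-C7 and N5-C4 are about equally far along.

And how far have the bond changes come there? Judged by how far the bond changes have come at the transition state, 35% on average (under 40% early, over 60% late), the transition state is early; the per cent of the stretch says where it lies on the way, which is another measure.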